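`O=[S@:5]1[CH2:8][CH:3]=[CH:9][C@H:1](c2ccc(Br)cc2)[O:7]1`

Take the bonds to be broken, C8-S5 and C1-O7, and the bonds to be made up to double bonds, C8-C3, C9-C1 and O7-S5, and find them in the reaction: `O=[S@:5]1[CH2:8][CH:3]=[CH:9][C@H:1](c2ccc(Br)cc2)[O:7]1>>O=[S:5]=[O:7].Brc1ccc(/[CH:1]=[CH:9]/[CH:3]=[CH2:8])cc1`. The step drawn here, read from left to right, is a retro-hetero-Diels-Alder loss of sulfur dioxide from a sultine to a diene.

What do you have on the left? You have a ring of six atoms, closed by S5, C8, C3, C9, C1 and O7 in that order. S5 carries a double bond to an oxygen outside the ring, and it is a stereocentre as drawn. C8 is a methylene carbon between S5 and C3. C3 and C9 each bear one hydrogen and share the ring's only double bond. C1 is the second stereocentre: it bears one hydrogen and a phenyl ring with bromine at the para position, and it is joined to O7, which links back to S5.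

What happens to that ring? C8-S5 breaks and C1-O7 breaks, so the ring opens at two places and gives two molecules. C3-C9 drops to a single bond, while C8-C3 and C9-C1 each rise to a double bond. O7-S5 rises to a double bond as well.

And what do you get? One product is sulfur dioxide, `O=[S:5]=[O:7]`, where S5 now bears two double-bonded oxygens. The other is the open-chain diene `[CH2:8]=[CH:3]/[CH:9]=[CH:1]/c1ccc(Br)cc1`, with a methylene end at C8 and the brominated phenyl ring on C1, its C9-C1 double bond drawn trans. In the calculation, the reacting atoms form a ring of six atoms at the saddle point, with an exo shape.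

Gas phase, electronic energies, barriers from the reactant at its lowest located minimum; the geometries come from B3LYP-D3(BJ)/def2-SVP. Between B3LYP/def2-SVP and B3LYP-D3(BJ)/def2-SVP this step's barrier moves by -0.1 kcal/mol: from 15.6 kcal/mol to 15.5 kcal/mol. For that change the class's median is -0.6 kcal/mol over 78 steps computed alike; eight of ten lie between -2.1 kcal/mol and +0.3 kcal/mol; this step lies inside that span. For a next step of this class computed alike: add the class's median to the barrier at B3LYP/def2-SVP and allow for 1.5 kcal/mol: so near the sum came to the barrier at B3LYP-D3(BJ)/def2-SVP in eight of ten or more of these steps. For this step too the sum came within the allowance: 15.0 kcal/mol, 0.5 kcal/mol from its barrier at B3LYP-D3(BJ)/def2-SVP.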